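`CC(C)/[CH:4]=[S+:9]/[O-:3].c1coc([CH:6]=[CH2:2])c1>>CC(C)[C@@H:4]1[S:9][O:3][C@@H:6](c2ccco2)[CH2:2]1`

`CC(C)/[CH:4]=[S+:9]/[O-:3].C1CC1[CH:6]=[CH2:2]>>CC(C)[C@H:4]1[S:9][O:3][C@H:6](C2CC2)[CH2:2]1`

Each of the two reactions drawn here, read from left to right, is a 1,3-dipolar cycloaddition of a sulfine (a thiocarbonyl oxide) to an alkene.

Both reactions start from one sulfine, in which C4 carries an isopropyl group and one hydrogen and is double-bonded to S9, and S9 also bears O3; S9 is drawn with a formal positive charge and O3 with a formal negative charge. In both, C4, S9 and O3 make up the three-atom dipole, and the partner is a monosubstituted alkene with a methylene end, C2, and a substituted end, C6. Two bonds form in each reaction: C4-C2 and O3-C6. C4-S9 drops to a single bond. C2-C6 drops to a single bond. The one group that is changed sits on C6: the 2-furyl member has a furan ring joined there through the carbon next to its ring oxygen, and the cyclopropyl member has a three-membered carbon ring. C6 is an atom that gains a bond, O3-C6, and the changed group stands directly on it. Each product is a saturated five-membered ring running through C4, S9, O3, C6 and C2 and back to C4, with neutral sulfur and oxygen, the isopropyl group on C4 and the 2-furyl or cyclopropyl group on C6.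

The geometries come from B3LYP-D3(BJ)/def2-SVP for both kinds of energy, the harmonic frequencies from the same level; the numbers compared are barriers at B3LYP-D3(BJ)/def2-SVP in the gas phase; a barrier means, for both members, the height above the separated molecules; gaps of 1.0 kcal/mol or less are left uncalled; the free energies are for 298.15 K, each molecule taken as an ideal gas at 1 atm; from two separated molecules a barrier in free energy also counts the free motion that is lost when the two move as one at the saddle point, which the electronic energy leaves out. Each member's transition state is the exo one; the endo paths are not compared here.

The barriers in electronic energy are 5.5 kcal/mol for the 2-furyl member and 7.7 kcal/mol for the cyclopropyl member: the two lie 2.2 kcal/mol apart, and the 2-furyl member has the lower barrier.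

The 2-furyl member comes to a barrier of 19.5 kcal/mol in free energy, the cyclopropyl member to one of 21.8 kcal/mol: the two lie 2.3 kcal/mol apart, and the 2-furyl member has the lower barrier.

Going from electronic energy to free energy, the barrier of the 2-furyl member moves by +14.0 kcal/mol, that of the cyclopropyl member by +14.1 kcal/mol: the gap (the cyclopropyl member's barrier less the 2-furyl member's) goes from +2.2 kcal/mol to +2.3 kcal/mol and so moves by 0.1 kcal/mol.

Taking the counted pairs of the class together, 436 pairs of 356 reactions, 14.8 kcal/mol is the median size of a barrier's move and 0.4 kcal/mol that of a gap's; eight of ten gaps move by 0.8 kcal/mol or less; the order that is called in electronic energy, in 297 pairs, stands in free energy in 245, is turned round in none and is too close to call in 52; the count holds this pair too.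

Turning to a further pair of the class, the gap in electronic energy carries over to free energy as it is, within 0.8 kcal/mol in eight cases of ten; against a gap's 0.4 kcal/mol, a barrier's own median move is 14.8 kcal/mol: twice as much or more; the 0.8 kcal/mol comes from the spread of the gaps' moves and holds nothing of the error of the harmonic treatment.

This pair's own move of the gap, 0.1 kcal/mol, lies within the 0.8 kcal/mol of eight in ten; the 2-furyl member has the lower barrier in electronic energy and in free energy alike: the order holds.

How often such an estimate holds was counted on some computed cases of the class; for further cases it may hold less often.

The def2-SVP basis is too small for the bonds of oxidised sulfur. On the same geometries the more reliable ωB97M-V/def2-TZVP gives electronic barriers of 17.4 kcal/mol for the 2-furyl member and 18.8 kcal/mol for the cyclopropyl member.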